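The difluoromethyl member: `CC[N+:9](=[CH2:2])[O-:8].FC(F)[C:1]#[CH:7]>>CC[N:9]1[CH2:2][C:1](C(F)F)=[CH:7][O:8]1`

The 4-chlorophenyl member: `CC[N+:9](=[CH2:2])[O-:8].Clc1ccc([C:1]#[CH:7])cc1>>CC[N:9]1[CH2:2][C:1](c2ccc(Cl)cc2)=[CH:7][O:8]1`

The pair shown is made of two reactions of a single class: from left to right as drawn, a 1,3-dipolar cycloaddition of a nitrone to an alkyne each time.

One group separates the two drawings: the group on C1 is difluoromethyl in the difluoromethyl member and 4-chlorophenyl in the 4-chlorophenyl member. On the left-hand side of each reaction stand two molecules. One is the same nitrone both times, with N9 double-bonded to the methylene carbon C2 and singly bonded to O8; N9 carries the positive formal charge and O8 the negative one. The other is a terminal alkyne, its triple bond running between C1 and C7, with hydrogen on C7. On the right-hand side stands one molecule, a five-membered ring of N9, C2, C1, C7 and O8. Two bonds are new there: C2-C1 forms, and O8-C7 forms. No bond is gone outright. C2-N9 drops to a single bond, C1-C7 drops to a double bond, and the formal charges on N9 and O8 are gone. The changed group stands directly on C1, an atom whose bonds change: an alkyne carbon on the left, a ring carbon on the right. In the difluoromethyl member, the carbon bonded to C1 carries the two fluorines. In the 4-chlorophenyl member, a benzene ring is bonded to C1, and its chlorine stands at the ring position opposite that bond.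

Right-hand side less left-hand side, taken between the separate, relaxed molecules of the two sides: that is either member's reaction energy; structures are not part of the comparison: reactants and products are those of B3LYP-D3(BJ)/def2-SVP, and so are the harmonic frequencies; what is compared throughout is the reaction energy at B3LYP-D3(BJ)/def2-SVP in the gas phase; a difference of 1.0 kcal/mol or less is too close to call; above that, the lower reaction energy is the more negative or less positive one; in the free energies the temperature is 298.15 K and each molecule is an ideal gas at 1 atm; a product that is one molecule has less free motion than the two reactants had, and only the free energy counts that loss of entropy.

The difluoromethyl member has a reaction energy of -56.0 kcal/mol in electronic energy, the 4-chlorophenyl member one of -50.1 kcal/mol; the difluoromethyl member's reaction energy is the lower of the two, by 5.9 kcal/mol.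

In free energy the difluoromethyl member shows a reaction energy of -38.8 kcal/mol, the 4-chlorophenyl member one of -33.6 kcal/mol: the difluoromethyl member is lower in reaction energy by 5.2 kcal/mol.

The difference, the 4-chlorophenyl member's reaction energy less the difluoromethyl member's, is itself a reaction energy: that of a formal exchange, the 4-chlorophenyl member's reaction run forwards and the difluoromethyl member's run backwards.

The step from electronic energy to free energy changes the reaction energy of the difluoromethyl member by +17.2 kcal/mol and that of the 4-chlorophenyl member by +16.5 kcal/mol; the difference was +5.9 kcal/mol and becomes +5.2 kcal/mol: a change of 0.7 kcal/mol.

In this class, where 299 pairs of 305 reactions are counted, the median sizes are 16.8 kcal/mol for the shift of a reaction energy and 0.5 kcal/mol for the change of a difference; in eight pairs out of ten the change stays at 1.1 kcal/mol or less; for the 191 pairs that can be ranked in electronic energy, the ranking in free energy is the same in 175, reversed in none and too close to call in 16; this pair was itself counted.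

Given a further pair from this class, no correction is applied: the difference in electronic energy is taken over in free energy, and eight times out of ten that misses by 1.1 kcal/mol or less; the lower member stays the lower in 175 of 191 pairs that can be ranked; one reaction energy alone shifts by 16.8 kcal/mol in the median, at least double the 0.5 kcal/mol of a difference; the counts compare one setting with the other and give no verdict on the harmonic treatment.

In this pair the difference changes by 0.7 kcal/mol, within the rule's 1.1 kcal/mol; in electronic energy as in free energy, the lower reaction energy belongs to the difluoromethyl member.

How often such an estimate holds was counted on some computed cases of the class; for further cases it may hold less often.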